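What sits on the reacting atoms in this step, `CC[S@@:9]([CH2:1][CH3:3])=[N:4]C(=O)C(C)C>>[CH2:3]=[CH2:1].CC[S:9][NH:4]C(=O)C(C)C`?

The step drawn here, read from left to right, is a syn elimination of a sulfilimine over five centres, the nitrogen taking the beta hydrogen, giving an alkene and a sulfenamide.

Start at sulfur. S9 carries two ethyl groups and a double bond to N4. One of those ethyl groups is the one that reacts: C1 is its methylene carbon, bound to S9, and C3 is its methyl carbon, bearing H3. What does N4 carry in the reactant? An isobutyryl group, bound through its carbonyl carbon, and no hydrogen. Which bonds change? H3 passes from C3 to N4: H3-C3 breaks and H3-N4 forms. C1-S9 breaks too. The two carbons leave as ethene, `[CH2:3]=[CH2:1]`, and C3-C1 rises to a double bond. The other product, `CCSNC(=O)C(C)C`, is the sulfenamide. Its sulfur bears an ethyl group and a single bond to nitrogen, where the reactant has the double bond, and its nitrogen bears H3 and the isobutyryl group.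

Each barrier stands above the reactant at its lowest located minimum; the barriers told here are electronic energies, all at B3LYP-D3(BJ)/def2-SVP; the geometries are those optimised in the gas phase, and a solvent model enters by single-point energies on them.

This step's barrier stands at 24.9 kcal/mol in the gas phase and at 26.8 kcal/mol in a conductor-like polarizable continuum model of toluene: a change of +1.9 kcal/mol.

Taking the 75 counted steps of the class together, eight of ten shifts lie from +0.7 kcal/mol to +2.5 kcal/mol, around a median of +1.7 kcal/mol; this step belongs to those counted and lies within that span.

If a further step of this class is in question, to get the barrier in the conductor-like model of toluene, add 1.7 kcal/mol to the one in the gas phase, the margin being 1.0 kcal/mol, the span's greatest distance from the median; the margin takes up the spread of the shift: how near a continuum model comes to a real solvent is another matter; with 1.0 kcal/mol of margin on 1.7 kcal/mol, eight cases of ten share the sign of the shift, while its size runs from +0.7 kcal/mol to +2.5 kcal/mol.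

Worked through for this step, 24.9 kcal/mol plus 1.7 kcal/mol equals 26.6 kcal/mol; in the conductor-like model of toluene the calculation finds 26.8 kcal/mol, so that 0.2 kcal/mol lies between the two, inside the margin; without the 1.7 kcal/mol of the rule the gap is 1.9 kcal/mol. With the geometries unchanged, a better level, ωB97M-V/def2-TZVP, gives this step a gas-phase barrier of 35.9 kcal/mol.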